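As drawn in `C/[CH:4]=[CH:9]\N.N=[C:8]=[O:2]>>[H]/N=[C:8]1/[O:2][CH:9](N)[CH:4]1C`, a methyl group sits on C4 and an amino group on C9, the two ends of one carbon-carbon double bond, and C8 carries an imino group beside its double bond to O2. The bonds that change in this step: a carbon-carbon bond forms, a carbon-oxygen bond forms, a carbon-carbon double bond becomes a single bond and a carbon-oxygen double bond becomes a single bond; the members of its class, steps that start from two molecules, drawn from a public data set and recomputed here, share this pattern. In the steps of one class the same bonds change and the same ones share an atom; the members have at most 10 non-hydrogen atoms. The alkene `C/[CH:4]=[CH:9]\N` is a chain of three carbons in which C4 and C9 each bear one hydrogen, and its two groups stand cis across the double bond. Its partner `N=[C:8]=[O:2]` is isocyanic acid, a chain of nitrogen, C8 and O2 with double bonds on either side of C8 and one hydrogen on the nitrogen. The new bond C4-C8 joins the methyl-bearing carbon to the carbon of isocyanic acid, and the new bond C9-O2 joins the amino-bearing carbon to its oxygen. C9-C4 drops to a single bond, and C8-O2 drops to a single bond. At the saddle point C4, C8, O2 and C9 form a ring of four atoms. New in the product `[H]/N=[C:8]1/[O:2][CH:9](N)[CH:4]1C` is a four-membered ring of three carbons and one oxygen, in which C8 bears the imino group outside the ring, C9 the amino group and a hydrogen, and C4 the methyl group and a hydrogen. B3LYP-D3(BJ)/def2-SVP, gas phase, for energies, geometries and harmonic frequencies alike; in this class two molecules meet at the saddle point, and both barriers count from the separated molecules. Zero-point energy is what a molecule's vibrations keep at absolute zero; a barrier takes in its change from starting point to saddle point. +2.5 kcal/mol: that is the correction of this step, whose barrier is 27.9 kcal/mol in electronic energy and 30.4 kcal/mol with zero-point energy. +1.0 kcal/mol is the median correction over 181 of the class's steps, and +0.1 kcal/mol to +2.0 kcal/mol holds four in five of them; the step told here lies over that range. An estimate for a further step of the class: its electronic barrier and 1.0 kcal/mol on top, give or take 1.0 kcal/mol; at least four counted steps in five bear that out. Here: 28.9 kcal/mol by the sum, 30.4 kcal/mol by the calculation: 1.5 kcal/mol apart, outside the margin.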